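At the reactant end of the path stands `Cl[C]Cc1ccncc1`, and the step as drawn is `Cl[C:4][CH2:8]c1ccncc1>>Cl/[CH:4]=[CH:8]/c1ccncc1`. As drawn, from left to right, this step is a 1,2-shift of hydrogen in a singlet carbene.

Read the left side the way you would read any drawing on a whiteboard. C4 holds a chlorine atom and C8, and that is all: two bonds to that carbon, with no hydrogen on it. C8 is a methylene carbon: it holds C4, the ring and two hydrogens, one of them named H8. The ring has six atoms, five carbons and one nitrogen, and C8 is joined to the ring carbon across from the nitrogen.

On the right side the same atoms are present, joined differently. The former H8 is bonded to C4, so C4 holds the chlorine, the former H8 and C8, while C8 keeps its other hydrogen and the ring. To get from one drawing to the other, H8-C8 breaks and H8-C4 forms. C8-C4 rises to a double bond. The chlorine stays on its carbon, the ring stays on its carbon, and no other atom changes partner.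

Three things matter to anyone planning around this species: where the top of the climb lies, how high it stands, and what the step gives back.

What follows is electronic energy at B3LYP-D3(BJ)/def2-SVP in the gas phase, with each barrier counted from the minimum at the reactant end of the path, wherever nothing else is named. The bond orders are of Wiberg's kind, in the IAO basis.

Watch H8 between its two carbons, C8 and C4: once 6% of the stretch of the path in which the bonds change lies behind, the electronic energy at B3LYP-D3(BJ)/def2-SVP in the gas phase has come to 2.6 kcal/mol above the minimum at the reactant end of the path; H8-C4 measures 1.78 Å (bond order 0.11), H8-C8 measures 1.14 Å (0.79).

Where does the transition state lie? 50% of the stretch of the path in which the bonds change lies before the transition state. Early or late is judged here by the bond orders: on average the two forming and breaking bonds have come 44% of their way at the transition state (early under 40%, late over 60%), which makes it central; the place on the way, in per cent of the stretch, is a second measure. Along the path the bonds change in one stage.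

How high does the transition state stand? The calculation finds a 9.1 kcal/mol barrier at B3LYP-D3(BJ)/def2-SVP in the gas phase, in electronic energy, above the minimum at the reactant end of the path, and next to it stands a 9.5 kcal/mol barrier at ωB97M-V/def2-TZVP//B3LYP-D3(BJ)/def2-SVP in the gas phase, in electronic energy, above the minimum at the reactant end of the path.

Back to H8, with C4 and C8 on either side: once 90% of the stretch of the path in which the bonds change lies behind, the electronic energy at B3LYP-D3(BJ)/def2-SVP in the gas phase has come to 12.1 kcal/mol below the minimum at the reactant end of the path; H8-C4 measures 1.15 Å (bond order 0.85), H8-C8 measures 1.67 Å (0.08).

From the point at 90% of that stretch the energy has 52.6 kcal/mol yet to fall to the minimum at the product end of the path. The step has a reaction energy of -64.7 kcal/mol at B3LYP-D3(BJ)/def2-SVP in the gas phase, in electronic energy, between the minima at the two ends of the path.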